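Question: what happens, bond by bond, in the step `COC(=O)[C:5]#[N+:1][N-:3]C.CN(C)C(=O)[C:2]#[CH:6]>>COC(=O)[c:5]1[n:1][n:3](C)[c:2](C(=O)N(C)C)[cH:6]1`, and how high is its barrier?

Answer: C5-C6 and N3-C2 have to be made, and no atom of the chain in either partner has to part from its neighbour, so nothing has to be broken outright. In `C[N-:3][N+:1]#[C:5]C(=O)OC`, C5 carries the ester group and stands in a triple bond to N1; N1 is bonded to N3, and N3 carries a methyl group and the formal negative charge, with the formal positive charge on N1. In `[CH:6]#[C:2]C(=O)N(C)C`, C2 carries the dimethylamide group and stands in a triple bond to C6, and C6 carries the hydrogen. C5 and N3 are the two ends of the first chain, and C6 and C2 are the two ends of the second, so the new links are C5 to C6 and N3 to C2. That closes a ring through C5, N1, N3, C2 and C6. The product `COC(=O)[c:5]1[cH:6][c:2](C(=O)N(C)C)[n:3](C)[n:1]1` holds a five-membered ring. The ester group stays on C5, the methyl group on N3 and the dimethylamide group on C2, and C6 keeps its hydrogen. C5-N1 and C6-C2, drawn triple on the left, stand as ring bonds on the right.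

As drawn, from left to right, this step is a 1,3-dipolar cycloaddition of a nitrile imine to an alkyne.

Unless something else is named, an energy here is an electronic energy at B3LYP-D3(BJ)/def2-SVP in the gas phase, and a barrier is counted from the complex of the two partners. Bond orders are Wiberg bond orders in the IAO basis.

Where does the transition state lie? The transition state lies at 17% of the stretch of the path in which the bonds change. The atoms to watch there are C5, C6, N3 and C2: at 17% of the stretch of the path in which the bonds change the electronic energy at B3LYP-D3(BJ)/def2-SVP in the gas phase is 6.4 kcal/mol above the complex of the two partners, with C5-C6 at 2.25 Å (bond order 0.24), N3-C2 at 2.59 Å (0.12). For the height of this saddle point, the calculation gives a 6.4 kcal/mol barrier in electronic energy above the complex of the two partners at B3LYP-D3(BJ)/def2-SVP in the gas phase. Beside it stands a 10.0 kcal/mol barrier in electronic energy above the complex of the two partners at ωB97M-V/def2-TZVP//B3LYP-D3(BJ)/def2-SVP in the gas phase.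

How far have the forming bonds changed at the transition state? The two forming bonds have made 14% of their change in bond order at the transition state, on average: by that measure (under 40% early, over 60% late) it is early; where it lies on the way, in per cent of the stretch, is another measure.

Do C5-C6 and N3-C2 change together or one after the other? Along the path N3-C2 lags behind C5-C6. Bond by bond, C5-C6 is half changed at 39% of the stretch of the path in which the bonds change, and N3-C2 is half changed at 63% of that stretch. The path has a single stage.

Next come C5-C6 and N3-C2 once more: at 50% of the stretch of the path in which the bonds change the electronic energy at B3LYP-D3(BJ)/def2-SVP in the gas phase is 13.9 kcal/mol below the complex of the two partners, with C5-C6 at 1.70 Å (bond order 0.86), N3-C2 at 2.28 Å (0.45). The point at 50% of that stretch is not the path's end: its energy stands 93.7 kcal/mol above the minimum at the product end of the path. Overall the calculation finds a -107.6 kcal/mol reaction energy in electronic energy between the minima at the two ends of the path at B3LYP-D3(BJ)/def2-SVP in the gas phase.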